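`CN(C)C(=O)[C:7]1([S@@:8](C)=[O:6])CCC[CH2:1]1>>CN(C)C(=O)[C:7]1=[CH:1]CCC1.C[S:8][OH:6]`

`C[S@:8](=[O:6])[C:7]1(C#N)CCC[CH2:1]1>>C[S:8][OH:6].N#C[C:7]1=[CH:1]CCC1`

Taken from left to right as drawn, each of the two reactions is a sulfoxide syn elimination.

The dimethylcarbamoyl member and the cyano member share a five-membered carbon ring and a methyl group on sulfur. On the left-hand side of either reaction stands one molecule, in which the ring carbon C7 carries the sulfoxide sulfur S8, and the neighbouring ring carbon C1 carries the hydrogen H1. S8 bears the methyl group and the oxygen O6. The right-hand side holds two molecules. One is the ring; the other is a small sulfur compound with the methyl group on S8, S8 bonded to O6, and O6 bonded to the former H1. Two bonds are gone on the right-hand side: H1-C1 breaks and C7-S8 breaks. H1-O6 is the new bond. C1-C7 rises to a double bond. The sulfur-oxygen bond is drawn double on the left-hand side and single on the right-hand side. The one group that is changed sits directly on C7, an atom whose bonds change. In the dimethylcarbamoyl member it is the dimethylcarbamoyl group, attached through its carbonyl carbon; in the cyano member it is the cyano group, attached through its carbon. On the left-hand side this group is next to S8 and C1, and on the right-hand side it sits on one end of the double bond C1-C7.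

A difference of 1.0 kcal/mol or less is too close to call; above that, the lower reaction energy is the more negative or less positive one; both reaction energies are defined alike: the difference between the separate, relaxed molecules of the two sides, with the left-hand side subtracted; neither kind of energy has structures of its own: structures and harmonic frequencies are those of B3LYP-D3(BJ)/def2-SVP; what is compared throughout is the reaction energy at B3LYP-D3(BJ)/def2-SVP in the gas phase; free energy is meant at 298.15 K, with each molecule as an ideal gas at 1 atm; where one molecule becomes two, vibration is traded for the free motion of a further molecule, and the entropy so gained puts the reaction energy in free energy below the electronic one.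

The dimethylcarbamoyl member has a reaction energy of 13.1 kcal/mol in electronic energy, the cyano member one of 8.9 kcal/mol; the two differ by 4.2 kcal/mol, with the cyano member the lower.

The reaction energies in free energy are -3.9 kcal/mol (the dimethylcarbamoyl member) and -6.7 kcal/mol (the cyano member): the cyano member is lower in reaction energy by 2.8 kcal/mol.

The difference, the cyano member's reaction energy less the dimethylcarbamoyl member's, is itself a reaction energy: that of a formal exchange, the cyano member's reaction run forwards and the dimethylcarbamoyl member's run backwards.

The dimethylcarbamoyl member's reaction energy shifts by -17.0 kcal/mol between electronic energy and free energy; the cyano member's shifts by -15.6 kcal/mol: the difference goes from -4.2 kcal/mol to -2.8 kcal/mol, a change of 1.4 kcal/mol.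

Within the class (80 counted pairs from 76 reactions), the median shift of a reaction energy is 15.6 kcal/mol in size, the median change of a difference 0.8 kcal/mol; eight in ten differences change by 1.4 kcal/mol or less; of 46 pairs with a lower member in electronic energy, that member is still the lower in free energy in 36, the other one in none, and the call is too close in 10; this pair is one of the pairs counted for the class.

For a pair of the class that was not counted, the difference in electronic energy serves as the estimate in free energy, to within 1.4 kcal/mol eight times out of ten; in 36 of the 46 ranked pairs the lower member stays the same; one reaction energy alone shifts by 15.6 kcal/mol in the median, at least double the 0.8 kcal/mol of a difference; whether the harmonic treatment is right in itself, these counts do not say.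

For this pair the rule is off by 1.4 kcal/mol, a miss within the 1.4 kcal/mol that covers eight pairs in ten; and the cyano member keeps the lower reaction energy from electronic energy to free energy.

How often such an estimate holds was counted on some computed cases of the class; for further cases it may hold less often.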